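Start with what you can read off the drawing, the groups on and next to the reacting atoms: `C[C:3](/[CH:6]=[C:5](/c1cccc(Cl)c1)[CH:1]=[CH2:9])=[C:8]=O>>C[C:3]1=[CH:6][C:5](c2cccc(Cl)c2)=[CH:1][CH2:9][C:8]1=O`. As drawn, from left to right, this step is a six-electron ring closure of a dienylketene to a cyclohexa-2,4-dienone.

What sits at the ketene end of the reactant? C8 carries the oxygen and is double-bonded to C3, and C3 bears a methyl group. From C3 the chain runs to C6, which carries one hydrogen and no other group, and C6 is double-bonded to C5. What does C5 hold? It holds a meta-chlorophenyl group, and that aromatic ring stays outside the chain. C5 is also bonded to C1, which carries one hydrogen, and C1 is double-bonded to C9, the methylene end of the vinyl group. So you have six chain carbons in the sequence C8, C3, C6, C5, C1, C9, with three carbon-carbon double bonds, and single bonds between them.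

Which bond is new? C8-C9 forms, and it joins the two ends of the chain. What happens to the other bonds along the chain? C8-C3 drops to a single bond, and C3-C6 rises to a double bond. C6-C5 drops to a single bond, C5-C1 rises to a double bond, and C1-C9 drops to a single bond. No hydrogen moves and no atom leaves.

The product has a new six-membered carbon ring. C8 is now a ring ketone carbon bonded to C9, C9 is a ring methylene, and C3 and C5 bear their methyl and meta-chlorophenyl groups on that ring.

Counted from the minimum at the reactant end of the path: electronic energies, gas phase, geometries from B3LYP-D3(BJ)/def2-SVP throughout. At B3LYP-D3(BJ)/def2-SVP this step's barrier is 6.3 kcal/mol, at B3LYP-D3(BJ)/def2-TZVP 7.3 kcal/mol: a move by +1.0 kcal/mol. For that change the class's median is +1.0 kcal/mol over 44 steps computed alike; eight of ten lie between +0.9 kcal/mol and +1.2 kcal/mol; this step lies inside that span. Add the class's median to a barrier at B3LYP-D3(BJ)/def2-SVP: in eight of ten or more of these steps the sum lay within 0.2 kcal/mol of the barrier at B3LYP-D3(BJ)/def2-TZVP; on a next step of the class allow for as much. On this step itself 6.3 kcal/mol with the median added gives 7.3 kcal/mol, 0.0 kcal/mol from the 7.3 kcal/mol at B3LYP-D3(BJ)/def2-TZVP: within that allowance.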